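Here is the compound: `[CH2:7]1[CH2:4][CH:5]([N:1]2C[C@@H](c3ccccc3)N(C2=O)C2CCN(C3(CCN(C(c4c(cc(nc4C)C#N)C)=O)CC3)C)CC2)[CH2:2][CH2:6][O:3]1`. Start at the pyridine, which carries two methyl groups and a cyano group, and cross its carbonyl into the first piperidine. The far carbon of that ring holds a methyl group and the nitrogen of a second piperidine. The far carbon of the second piperidine holds one nitrogen of a cyclic urea, and the carbon beside that nitrogen bears a phenyl group. The other urea nitrogen, N1, carries C5, our way into the ring that moves: C5-C2-C6-O3-C7-C4, with O3 opposite C5. The energies and structures were produced by the neural network potential OrbMol v2. Every ring carbon except C5 is a plain methylene, and the whole chain of rings hangs from that one atom. Where does N1 stand on C5, what shape does the ring reach, how deep does it pucker along the way, and what does the trip cost? The motion is a tetrahydropyran ring leaving its chair. In the chair, N1 on C5 is equatorial. From the chair the ring moves to a twist-boat. The total pucker of the ring reads 0.59 Å in the transition state, against 0.57 Å in the chair and 0.78 Å in the twist-boat. The zero is the starting minimum, with gas-phase electronic energy. The ring makes a climb of 11.2 kcal/mol to the saddle point. A single initial conformer stands behind the barrier. The second minimum sits 6.1 kcal/mol above the first. The potential stands in for ωB97M-V in def2-TZVPD. The twist-boat then faces a return barrier of 5.1 kcal/mol. Other ways out of this chair, and the other chair, were not computed.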